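What happens, bond by bond, in the step `Cl[C:3]#[N+:8][O-:7].CSC1=CC(=O)[CH:9]=[CH:1]C1=O>>CSC1=CC(=O)[C@H:9]2[O:7][N:8]=[C:3](Cl)[C@H:1]2C1=O`, and how high is its barrier?

Two bonds have to form, C3-C1 and O7-C9, and no bond is drawn as breaking. C3-N8 is drawn triple on the left and double on the right, and C1-C9 drops to a single bond. The step drawn here, read from left to right, is a 1,3-dipolar cycloaddition of a nitrile oxide to an alkene. Partner A is `[O-:7][N+:8]#[C:3]Cl`, which bears C3, O7 and N8, and partner B is `CSC1=CC(=O)[CH:9]=[CH:1]C1=O`, which bears C1 and C9.

Chlorine sits on C3. C1 and C9 are the two alkene carbons of a six-membered ring, and each of them is bonded to a carbonyl carbon. A methylthio group stands on the other double bond of that ring. The product carries a new five-membered ring that shares an edge with the six-membered one.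

Three questions are open. How far have the new bonds closed at the transition state, which partner gives electrons, and what does it cost to bend each partner into shape?

The optimised transition state has lengths of 2.25 Å for C3-C1 and 2.32 Å for O7-C9 at the transition state. The path ends with a C3-C1 distance of 1.52 Å at the product end of the path and an O7-C9 distance of 1.47 Å. For the progress of these bonds, note that charges are IAO charges and bond orders are Wiberg bond orders in the IAO basis, at B3LYP-D3(BJ)/def2-SVP. C3-C1 stands at 26% of its change in bond order at the transition state, and O7-C9 stands at 22% of its change in bond order. In terms of bond order, the bond order of C3-C1 at the transition state, 0.25, and that of O7-C9, 0.21, are about the same. The bonds of the old framework show a C3-N8 bond order of 2.05 at the transition state, a C1-C9 bond order of 1.56 and an O7-N8 bond order of 1.42. The two forming bonds have a synchronicity of 0.93 at the transition state. The path has a single stage, and this is an early transition state.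

Now the electrons. Partner A has given up 0.05 e of charge at the transition state, and partner B has taken up 0.05 e of charge at the transition state. On the orbital side, the gap from the HOMO of partner B to the LUMO of partner A at B3LYP-D3(BJ)/def2-SVP, 6.3 eV, is larger than the gap from the HOMO of partner A to the LUMO of partner B at B3LYP-D3(BJ)/def2-SVP, 3.7 eV.

Next comes the cost of bending, and with it the energies. Here the level is PBE0-D3(BJ)/def2-SVP//B3LYP-D3(BJ)/def2-SVP in the gas phase, the energies are given in electronic energy and a barrier is counted from the complex of the two partners, unless something else is named. The electronic distortion energy of partner A at B3LYP-D3(BJ)/def2-SVP in the gas phase, 13.5 kcal/mol, is larger than that of partner B, 3.3 kcal/mol. Against this stands an electronic interaction energy of -15.4 kcal/mol between the two distorted partners at the transition state at B3LYP-D3(BJ)/def2-SVP in the gas phase.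

How high is the barrier? The calculation gives an 8.9 kcal/mol barrier in electronic energy above the complex of the two partners at PBE0-D3(BJ)/def2-SVP//B3LYP-D3(BJ)/def2-SVP in the gas phase. Where does the step end? The path closes with a -42.2 kcal/mol reaction energy in electronic energy between the minima at the two ends of the path at PBE0-D3(BJ)/def2-SVP//B3LYP-D3(BJ)/def2-SVP in the gas phase.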